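Question: how does the elimination `CS[C:3](=[S:7])[O:5][C@@H:2]1C(=O)CCC[CH2:9]1>>CS[C:3]([SH:7])=[O:5].O=C1CCC[CH:9]=[CH:2]1` run along its path, where does its transition state lie, and how high is the barrier?

Start from the reactant `CS[C:3](=[S:7])[O:5][C@@H:2]1C(=O)CCC[CH2:9]1` as drawn. C2 is a ring carbon of a six-membered carbocycle. It carries the oxygen O5 and has the ring ketone carbon as one neighbour. Its other ring neighbour is C9, which bears the hydrogen H9. O5 is bonded to C3, and C3 carries a methylthio group and the doubly bonded sulfur S7. The products are `CS[C:3]([SH:7])=[O:5]` and `O=C1CCC[CH:9]=[CH:2]1`. To get there, H9-S7 forms, H9-C9 breaks and C2-O5 breaks. C9-C2 rises to a double bond, O5-C3 rises to a double bond, and C3-S7 drops to a single bond. The reacting atoms form a ring of six atoms at the transition state.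

What would one expect from the structures alone? The forecaster reasoned that a cyclic syn elimination of this kind should pass through one transition state with no intermediate, so that the path would run in one stage. The forecaster thought that the new double bond would be conjugated with the ketone, and it reasoned that the ketone should ease the removal of H9. The forecaster argued that positive character growing at C2 would be poorly supported next to the carbonyl group. On the height, the forecaster judged that the sulfur-containing leaving group should make the climb easier than for an ordinary ester, and it thought that the ketone would ease it further. The forecaster concluded that the transition state would be central, weighing a favourable conjugated product against the cost it expected for breaking two sigma bonds. Of the two bonds to hydrogen, H9-C9 was expected to change before H9-S7.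

Now the path itself, and two conventions come with it. For the energies, what follows is electronic energy at B3LYP-D3(BJ)/def2-SVP in the gas phase wherever nothing else is named, with each barrier counted from the minimum at the reactant end of the path. For the bonds, bond orders are Wiberg bond orders in the IAO basis.

Look at the six reacting atoms near the reactant end, and in particular at how close H9 stands to S7: 1% into the stretch of the path in which the bonds change, the electronic energy at B3LYP-D3(BJ)/def2-SVP in the gas phase stands at 17.4 kcal/mol above the minimum at the reactant end of the path; H9-S7 is 2.33 Å long (bond order 0.03), H9-C9 is 1.10 Å long (0.90), C2-O5 is 1.58 Å long (0.80).

The next thing to ask is where the top lies. In the calculation, the transition state comes at 50% of the stretch of the path in which the bonds change. Regarding its position, the blind forecast that the transition state would be central holds: judged by how far the bond changes have come, the transition state is central. The bond from C2 to its oxygen can be set against the two bonds of the hydrogen there: at the transition state, C2-O5 is further along than H9-S7, and C2-O5 is further along than H9-C9 at the transition state.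

How high is the top? The path's own level yields a barrier of 35.7 kcal/mol in electronic energy above the minimum at the reactant end of the path at B3LYP-D3(BJ)/def2-SVP in the gas phase. A single-point energy on the same geometry yields a barrier of 42.8 kcal/mol in electronic energy above the minimum at the reactant end of the path at ωB97M-V/def2-TZVP//B3LYP-D3(BJ)/def2-SVP in the gas phase. For the height, the blind forecast of 32.0 kcal/mol for the barrier in electronic energy above the minimum at the reactant end of the path at B3LYP-D3(BJ)/def2-SVP in the gas phase lies 3.7 kcal/mol under the calculated value.

Beyond the top, look at whether H9 has settled on S7 and how distant O5 is from C2: 96% into the stretch of the path in which the bonds change, the electronic energy at B3LYP-D3(BJ)/def2-SVP in the gas phase stands at 14.7 kcal/mol above the minimum at the reactant end of the path; H9-S7 is 1.35 Å long (bond order 0.90), H9-C9 is 1.89 Å long (0.06), C2-O5 is 2.37 Å long (0.03).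

Two questions remain, the number of stages and the sequence of the two bonds to hydrogen. The blind forecast that the path would run in one stage holds: the path has a single stage. As to the sequence, the forecast that H9-C9 would change before H9-S7 along the path stays open: the calculation does not settle it.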